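`C[C:6]#[N+:3][S-:7].FC(F)(F)/[N:1]=[CH:8]/c1ccccc1`

The bonds to be made and broken among C6, N3, S7, N1 and C8 are read from the reaction as drawn: `C[C:6]#[N+:3][S-:7].FC(F)(F)/[N:1]=[CH:8]/c1ccccc1>>C[C:6]1=[N:3][S:7][N:1](C(F)(F)F)[C@H:8]1c1ccccc1`. The step drawn here, read from left to right, is a 1,3-dipolar cycloaddition of a nitrile sulfide to an imine. This way round is one of two ways in which these two partners could add; calculation alone does not settle which way such partners take in an experiment. Two bonds form, C6-C8 and S7-N1, and none breaks outright. C6-N3 is drawn triple on the left and double on the right, and C8-N1 drops to a single bond. On the left stand two separate molecules. The nitrile sulfide is a chain of C6, N3 and S7 with a methyl group on C6; it is neutral overall, with a formal positive charge on N3 and a formal negative charge on S7. In the imine, C8 bears the phenyl group and one hydrogen, and N1 bears the trifluoromethyl group. On the right stands one molecule, with a five-membered ring of one sulfur, two nitrogen and two carbon atoms and no formal charges. C8, a doubly bonded carbon in the imine, is a stereocentre in the product, drawn as one of its two mirror forms. S7, the end atom of the chain on the left, has two bonds in the product, one of them to N1. N1 has three single bonds in the product. Geometries, harmonic frequencies and energies are all computed at B3LYP-D3(BJ)/def2-SVP in the gas phase; the class is one in which two molecules become one; both reaction energies are taken between the separate, relaxed molecules of the two sides, the reactant side's energy being taken off the product side's; free energies are for ideal gases at 298.15 K, each species at 1 atm. This step's reaction energy: -23.0 kcal/mol in electronic energy, -7.6 kcal/mol in free energy; the correction is +15.4 kcal/mol. Two molecules end as one, so free motion has turned into vibration: the entropy term alone comes to +13.5 kcal/mol; beside the entropy term stands +1.9 kcal/mol of zero-point energy and thermal enthalpy. Whatever the class, over 22,021 computed steps in which two molecules become one, the largest with 28 non-hydrogen atoms, +18.1 kcal/mol is the median correction, and from +16.1 kcal/mol to +19.7 kcal/mol lie four in five; a step of an unknown class can go by this: add 18.1 kcal/mol to its electronic reaction energy, give or take 2.0 kcal/mol. That count is mostly of cycloadditions, though, and a whole class of any kind can lie outside its margin, often at about 15 kcal/mol. In this one class 69 steps are counted: median correction +17.5 kcal/mol, four fifths of them between +15.9 kcal/mol and +18.8 kcal/mol; this step lies under that range. The reaction energy in free energy of a further step of this class is estimated by its electronic reaction energy plus 17.5 kcal/mol, the margin being 1.6 kcal/mol, that range's farthest reach from its median; a margin here is on the correction alone, not on the reaction energy's own accuracy. Worked on this step, the rule by the count of molecules gives -4.9 kcal/mol; computed: -7.6 kcal/mol; 2.7 kcal/mol apart, outside the count's margin of 2.0 kcal/mol. By the class's rule the estimate is -23.0 kcal/mol plus 17.5 kcal/mol, or -5.5 kcal/mol: a gap of 2.1 kcal/mol to the computed -7.6 kcal/mol, outside that rule's margin of 1.6 kcal/mol; on this step the class's rule is the closer of the two. This step's electronic reaction energy is better taken from ωB97M-V/def2-TZVP, which on the same geometries gives -32.3 kcal/mol.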